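The task is to trace the step `C[C:9]1(C)[C:6](CC#N)=[CH:5][CH2:1][S:3]1(=O)=O>>C[C:9](C)=[C:6](CC#N)[CH:5]=[CH2:1].O=[S:3]=O` along its path from the reactant end towards the products, and to give the height of its barrier and the place of its transition state.

The answer starts with the structures. The reactant is a five-membered ring of one sulfur atom and four carbon atoms. S3 carries two oxygen atoms and is bonded to C9 and to C1. C9 carries two methyl groups and no hydrogen, while C1 is a methylene group with two hydrogens. C6, the ring neighbour of C9, carries a cyanomethyl group and is joined by a double bond to C5, the ring neighbour of C1, and C5 carries one hydrogen. The two carbon atoms on S3 thus differ as drawn. The cyano group and the methylene group that links it to C6 take no part in the bonds drawn as changing.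

On the right of the arrow, S3 stands in sulfur dioxide with its two oxygen atoms, and the carbon chain is open: C9 still carries both methyl groups, C6 still carries the cyanomethyl group, and C1 is the methylene end of the diene. Reading the two sides against each other, two bonds break, C9-S3 and C1-S3. C9-C6 rises to a double bond, C5-C1 rises to a double bond, and C6-C5 drops to a single bond.

The step drawn here, read from left to right, is a cheletropic loss of sulfur dioxide from a 3-sulfolene to a diene.

Two conventions are needed for following this path. Bond orders are Wiberg bond orders in the IAO basis. Unless something else is named, an energy here is an electronic energy at B3LYP-D3(BJ)/def2-SVP in the gas phase and a barrier is counted from the minimum at the reactant end of the path.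

The bonds to watch along the path are C9-S3 and C1-S3, both at S3. Around S3, at 24% of the stretch of the path in which the bonds change, the electronic energy at B3LYP-D3(BJ)/def2-SVP in the gas phase is 16.1 kcal/mol above the minimum at the reactant end of the path, with C9-S3 at 2.06 Å (bond order 0.56), C1-S3 at 2.11 Å (0.56).

Where does the transition state lie on this path? The transition state comes at 49% of the stretch of the path in which the bonds change. How far have the bond changes come there? Judged by how far the bond changes have come at the transition state, 58% on average (under 40% early, over 60% late), the transition state is central; the per cent of the stretch says where it lies on the way, which is another measure. How high is the barrier at that saddle point? The climb comes out as a 22.8 kcal/mol barrier at B3LYP-D3(BJ)/def2-SVP in the gas phase, in electronic energy, above the minimum at the reactant end of the path. Beside it stands a 36.6 kcal/mol barrier at ωB97M-V/def2-TZVP//B3LYP-D3(BJ)/def2-SVP in the gas phase, in electronic energy, above the minimum at the reactant end of the path. The path has a single stage.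

Beyond the transition state, the contacts to read are once more those of S3 with C9 and with C1. At 97% of the stretch of the path in which the bonds change, the electronic energy at B3LYP-D3(BJ)/def2-SVP in the gas phase is 13.3 kcal/mol above the minimum at the reactant end of the path, with C9-S3 at 2.69 Å (bond order 0.09), C1-S3 at 2.93 Å (0.05). From the point at 97% of that stretch the energy has 10.8 kcal/mol yet to fall to the minimum at the product end of the path. The step has a reaction energy of 2.5 kcal/mol at B3LYP-D3(BJ)/def2-SVP in the gas phase, in electronic energy, between the minima at the two ends of the path. This step's reaction energy is better taken from ωB97M-V/def2-TZVP, which on the same geometries gives +14.7 kcal/mol.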